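The question is how high the barrier of the step `O=[c:8]1[o:5][c:4](C(F)F)[n:9][n:1]1C1CC1>>O=[C:8]=[O:5].FC(F)[C:4]#[N+:9][N-:1]C1CC1` lies, how long C4-O5 and N1-C8 are at its transition state, and where on the path that transition state stands.

The forecaster pictured the five-membered ring falling apart in one motion into carbon dioxide and a nitrile imine. As drawn, the ring runs C8, O5, C4, N9, N1 and back to C8. C8 carries the exocyclic oxygen, C4 carries the difluoromethyl group, and N1 carries the cyclopropyl group. As drawn, from left to right, this step is a loss of carbon dioxide from a 1,3,4-oxadiazol-2(3H)-one to a nitrile imine. The ring bonds C4-O5 and N1-C8 break, C4-N9 rises to a triple bond, and C8-O5 rises to a double bond.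

The forecaster reasoned that the whole barrier would come from breaking two ring bonds in one motion, offset by the stability gained in the carbon dioxide fragment and the conjugation gained along the forming dipole. It expected a barrier between that of a simple pericyclic rearrangement and that of a homolytic bond cleavage. It also expected the difluoromethyl group on C4 to nudge the barrier up and the cyclopropyl group on N1 to help only slightly. For the lengths, the forecaster reasoned that stretching C4-O5 would leave a carboxylate-like oxygen and a nitrilium-like C4. It thought that stretching N1-C8 would leave an acylium-like carbon, a much less favorable outcome. The forecaster concluded that C4-O5 should stretch beyond N1-C8 at the transition state, with both bonds well past their reactant values. The forecaster judged the transition state to be central, with both bonds stretched and the dipole not yet linear.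

Now the calculation, energies to begin with. Here the level is ωB97M-V/def2-TZVP//B3LYP-D3(BJ)/def2-SVP in the gas phase, the energies are given in electronic energy and a barrier is counted from the minimum at the reactant end of the path, unless something else is named. The calculation gives a 42.1 kcal/mol reaction energy at ωB97M-V/def2-TZVP//B3LYP-D3(BJ)/def2-SVP in the gas phase, in electronic energy, between the minima at the two ends of the path. For the climb itself it finds a barrier of 64.4 kcal/mol at ωB97M-V/def2-TZVP//B3LYP-D3(BJ)/def2-SVP in the gas phase, in electronic energy, above the minimum at the reactant end of the path. The blind forecast of 38.0 kcal/mol for the barrier in electronic energy above the minimum at the reactant end of the path at ωB97M-V/def2-TZVP//B3LYP-D3(BJ)/def2-SVP in the gas phase lies 26.4 kcal/mol under the calculated value.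

Next come the two ring bonds, taken one at a time. The optimised structures have C4-O5 at 1.35 Å at the reactant end of the path and C4-O5 at 2.31 Å at the transition state. The forecast of 2.05 Å for C4-O5 is 0.26 Å shorter than the calculated value. The other ring bond appears with N1-C8 at 1.38 Å at the reactant end of the path and N1-C8 at 1.74 Å at the transition state. The forecast of 1.80 Å for N1-C8 is 0.06 Å longer than the calculated value and counts as a hit.

That leaves the look of the transition state. For this question, by bond order is meant the Wiberg bond order in the IAO basis, by charge the IAO charge, at B3LYP-D3(BJ)/def2-SVP. The bond order of N1-C8 at the transition state, 0.53, is larger than that of C4-O5, 0.17. In the two fragments taking shape, the transition state has C4-N9 with a bond order of 2.06 at the transition state, C8-O5 with a bond order of 1.60 and N9-N1 with a bond order of 1.42. C4-O5 stands at 84% of its change in bond order, and N1-C8 stands at 54% of its change in bond order. At the transition state, N1-C8 is less advanced than C4-O5. The two breaking bonds have made 69% of their change in bond order on average at the transition state, with a synchronicity of 0.78 at the transition state. The path runs in one stage. The blind forecast that the transition state would be central does not hold: the transition state is late.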